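At the reactant end of the path stands `C[CH:3](C)[CH2:2][N:5](C#N)[NH2:8]`, with every bond still as drawn. C2 is a methylene carbon held between the isopropyl carbon C3 and the nitrogen N5. N5 also carries a cyano group and the amino nitrogen N8, and H8 is one of the hydrogens on N8.

What has to happen is read from the products, `[H]/[N:8]=[N+:5](\C#N)[CH2-:2]` and `C[CH2:3]C`. C3-C2 breaks, so the isopropyl group leaves the methylene carbon. N8-H8 breaks, and C3-H8 forms, so the hydrogen from the amino group ends on C3 and makes propane. The fragment that remains keeps C2, N5, N8 and the cyano group, drawn with a negative formal charge on C2 and a positive one on N5.

Three questions are open. Where do the atoms stand as the bonds start to change, and what is the energy there? Where on the path does the transition state lie, and how high is it? Do the three bonds change in one stage or in several?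

Two conventions come before any value. For the energies, the level is B3LYP-D3(BJ)/def2-SVP in the gas phase and the energies are given in electronic energy, unless something else is named; a barrier is counted from the minimum at the reactant end of the path. For the electronic description, the charges are IAO charges and the bond orders are of Wiberg's kind, in the IAO basis.

The thing to look at near the start is the gap between C3 and H8, set beside the two bonds that are to be given up. In the calculation, 1% into the stretch of the path in which the bonds change, the electronic energy at B3LYP-D3(BJ)/def2-SVP in the gas phase stands at 34.9 kcal/mol above the minimum at the reactant end of the path; C3-H8 is 2.11 Å long (bond order 0.02), C3-C2 is 1.91 Å long (0.88), N8-H8 is 1.02 Å long (0.89).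

Next comes the question of the top of the path. As for its place, the transition state lies at 66% of the stretch of the path in which the bonds change. The three changing bonds are the things to inspect there: 66% into the stretch of the path in which the bonds change, the electronic energy at B3LYP-D3(BJ)/def2-SVP in the gas phase stands at 85.0 kcal/mol above the minimum at the reactant end of the path; C3-H8 is 1.44 Å long (bond order 0.41), C3-C2 is 2.56 Å long (0.33), N8-H8 is 1.26 Å long (0.51).

How far along does that make the saddle point? Judged by how far the bond changes have come, the transition state is central.

Which of the changes has come further at that point? For the carbon skeleton against the new bond to hydrogen, at the transition state, C3-C2 is further along than C3-H8. For the two bonds that H8 takes part in, at the transition state, N8-H8 and C3-H8 are about equally far along.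

Is there any pause between these changes? Along the path the bonds change in one stage.

How high is the climb? The path itself has a barrier in electronic energy above the minimum at the reactant end of the path at B3LYP-D3(BJ)/def2-SVP in the gas phase that comes to 85.0 kcal/mol. On the same geometries, a second computation yields a barrier in electronic energy above the minimum at the reactant end of the path at ωB97M-V/def2-TZVP//B3LYP-D3(BJ)/def2-SVP in the gas phase that comes to 92.6 kcal/mol.

What remains is the side beyond the saddle point, where the place of H8 between N8 and C3 is the thing to look at: 75% into the stretch of the path in which the bonds change, the electronic energy at B3LYP-D3(BJ)/def2-SVP in the gas phase stands at 76.6 kcal/mol above the minimum at the reactant end of the path; C3-H8 is 1.14 Å long (bond order 0.75), C3-C2 is 2.59 Å long (0.11), N8-H8 is 1.56 Å long (0.18).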